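`FC(F)(F)/[CH:2]=[CH:9]/[CH:6]=[CH2:1].N#CCOC(=O)[CH:4]=[CH2:3]`

Let us begin at the board with what has to change. Two new bonds have to be made, C1-C4 and C2-C3. Nothing has to break outright: C1-C6 drops to a single bond, C9-C2 drops to a single bond, C4-C3 drops to a single bond, and C6-C9 rises to a double bond. `[CH2:1]=[CH:6]/[CH:9]=[CH:2]/C(F)(F)F` carries the trifluoromethyl group on C2 and ends in a methylene group at C1; `[CH2:3]=[CH:4]C(=O)OCC#N` carries the ester group on C4 and ends in a methylene group at C3. As drawn, from left to right, this step is a Diels-Alder reaction. The product `N#CCOC(=O)[C@H:4]1[CH2:1][CH:6]=[CH:9][C@H:2](C(F)(F)F)[CH2:3]1` is a six-membered ring, drawn with C6-C9 as its one ring double bond. The trifluoromethyl group stays on C2, the ester group stays on C4, and C3 stands between them.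

We have one saddle point to look at, located at B3LYP-D3(BJ)/def2-SVP in gas phase, and the minima on both sides are optimised at that same level. At the saddle point the reacting atoms form a ring of six atoms, and the shape is exo, with the ester carbonyl group s-cis to the reacting C4-C3 double bond. Every other level we bring in is a single point on those structures, with nothing reoptimised. How high does this saddle point stand above the two molecules? When we change the level, which way does the barrier shift, and by how much? And what does the reaction energy come to at each level?

Our convention for the board: barriers are counted from the separated molecules; unless something else is named they are given in electronic energy, in the gas phase, at B3LYP-D3(BJ)/def2-SVP.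

We take the shifts ahead of the barriers themselves, and we start by keeping the basis set and changing the functional. Set against B3LYP-D3(BJ)/def2-SVP, PBE0-D3(BJ)/def2-SVP//B3LYP-D3(BJ)/def2-SVP lowers the barrier, counted from the separated molecules, by 1.7 kcal/mol, both in electronic energy in the gas phase. Another functional on that basis set comes next. Set against B3LYP-D3(BJ)/def2-SVP, ωB97X-D/def2-SVP//B3LYP-D3(BJ)/def2-SVP raises the barrier, counted from the separated molecules, by 4.1 kcal/mol, both in electronic energy in the gas phase. Now we stay with that functional and change the basis set. Set against B3LYP-D3(BJ)/def2-SVP, ωB97X-D/6-311+G(d,p)//B3LYP-D3(BJ)/def2-SVP raises the barrier, counted from the separated molecules, by 6.8 kcal/mol, both in electronic energy in the gas phase.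

With the shifts on the board, we write down the barriers in the same order, opening with the geometry's own level. There the calculation finds a barrier of 8.8 kcal/mol in electronic energy above the separated molecules at B3LYP-D3(BJ)/def2-SVP in the gas phase. The next entry on the board is a barrier of 7.1 kcal/mol in electronic energy above the separated molecules at PBE0-D3(BJ)/def2-SVP//B3LYP-D3(BJ)/def2-SVP in the gas phase. Then comes a barrier of 12.9 kcal/mol in electronic energy above the separated molecules at ωB97X-D/def2-SVP//B3LYP-D3(BJ)/def2-SVP in the gas phase. The final entry is a barrier of 15.6 kcal/mol in electronic energy above the separated molecules at ωB97X-D/6-311+G(d,p)//B3LYP-D3(BJ)/def2-SVP in the gas phase.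

Now the product side of the step, in the same order of levels. The geometry's own level yields a -48.3 kcal/mol reaction energy in electronic energy between the separate, relaxed molecules of the two sides at B3LYP-D3(BJ)/def2-SVP in the gas phase. Beside it we write a -58.7 kcal/mol reaction energy in electronic energy between the separate, relaxed molecules of the two sides at PBE0-D3(BJ)/def2-SVP//B3LYP-D3(BJ)/def2-SVP in the gas phase. Next stands a -56.2 kcal/mol reaction energy in electronic energy between the separate, relaxed molecules of the two sides at ωB97X-D/def2-SVP//B3LYP-D3(BJ)/def2-SVP in the gas phase. The board closes with a -49.4 kcal/mol reaction energy in electronic energy between the separate, relaxed molecules of the two sides at ωB97X-D/6-311+G(d,p)//B3LYP-D3(BJ)/def2-SVP in the gas phase.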